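`Br[C:2]#[N+:4][O-:6].C[C@H](Br)[CH:3]=[O:8]`

Five atoms make up the ring in which the bonds change: C2, N4, O6, C3 and O8. The reaction as drawn is `Br[C:2]#[N+:4][O-:6].C[C@H](Br)[CH:3]=[O:8]>>C[C@H](Br)[C@H:3]1[O:6][N:4]=[C:2](Br)[O:8]1`. As drawn, from left to right, this step is a 1,3-dipolar cycloaddition of a nitrile oxide to a carbonyl group. In the left partner C2 carries a bromine atom and is triple-bonded to N4, which bears a formal positive charge; N4 is bonded to O6, which bears a formal negative charge. In the right partner C3 is the carbonyl carbon, double-bonded to O8 and joined to a carbon that carries a methyl group and a bromine atom. Two bonds form, C2-O8 and O6-C3, and they close the ring. O8-C3 drops to a single bond. C2-N4 is drawn triple on one side and double on the other. In the drawn product the ring runs from C2 to N4, on to O6, on to C3, on to O8 and back to C2; C2 still holds its bromine atom, and C3 holds its hydrogen and the side chain with the methyl group and the second bromine atom. The formal charges on N4 and O6 are absent from that drawing.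

A sceptic takes from all this the atoms and their links; heights and places on the path have to come from the calculation. For the numbers from here on, unless something else is named, an energy here is an electronic energy at B3LYP-D3(BJ)/def2-SVP in the gas phase, and a barrier is counted from the complex of the two partners. Bond orders are Wiberg bond orders in the IAO basis.

Where does the transition state lie? The transition state comes at 39% of the stretch of the path in which the bonds change. How far apart do C2 and O8 stand there, and O6 and C3? At 39% of the stretch of the path in which the bonds change the electronic energy at B3LYP-D3(BJ)/def2-SVP in the gas phase is 14.8 kcal/mol above the complex of the two partners, with C2-O8 at 1.97 Å (bond order 0.30), O6-C3 at 2.13 Å (0.29). How high is the climb to that point? In the calculation it comes out as a barrier of 14.8 kcal/mol in electronic energy above the complex of the two partners at B3LYP-D3(BJ)/def2-SVP in the gas phase, and beside it stands a barrier of 15.5 kcal/mol in electronic energy above the complex of the two partners at ωB97M-V/def2-TZVP//B3LYP-D3(BJ)/def2-SVP in the gas phase. How far have the bond changes come at the transition state? Judged by how far the bond changes have come at the transition state, 29% on average (under 40% early, over 60% late), the transition state is early; the per cent of the stretch says where it lies on the way, which is another measure. Along the path the bonds change in one stage.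

What do C2-O8 and O6-C3 look like near the close of the stretch? At 98% of the stretch of the path in which the bonds change the electronic energy at B3LYP-D3(BJ)/def2-SVP in the gas phase is 22.3 kcal/mol below the complex of the two partners, with C2-O8 at 1.39 Å (bond order 1.01), O6-C3 at 1.56 Å (0.86). At 98% of that stretch the path is not yet at its end: the energy there lies 7.3 kcal/mol above the minimum at the product end of the path. The calculation gives a -29.6 kcal/mol reaction energy in electronic energy between the minima at the two ends of the path at B3LYP-D3(BJ)/def2-SVP in the gas phase. For steps of this kind the more reliable ωB97M-V/def2-TZVP puts the reaction energy about 10 kcal/mol lower than B3LYP-D3(BJ)/def2-SVP does, which would make it about -40 kcal/mol for this step.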